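`CO[B:2](OC)[CH2:9]/[CH:4]=[CH:8]\C.FC[CH:6]=[O:7]`

Two methoxy groups sit on boron B2, a methyl group sits on C8 and a fluoromethyl group sits on C6 in the reaction as drawn: `CO[B:2](OC)[CH2:9]/[CH:4]=[CH:8]\C.FC[CH:6]=[O:7]>>CO[B:2](OC)[O:7][C@@H:6](CF)[C@H:8](C)[CH:4]=[CH2:9]`. As drawn, from left to right, this step is an allylboration of an aldehyde.

What stands on the left? One molecule is a boronic ester: B2 carries the methylene carbon C9, C9 is bonded to C4, and C4 and C8 share a carbon-carbon double bond. The other is fluoroacetaldehyde, whose carbonyl carbon C6 bears a hydrogen and is doubly bonded to O7. And on the right? You have a single molecule, a borate ester, with B2 bound to three oxygens: the two of the methoxy groups and O7. Which bonds are new? C8-C6 forms, joining the two carbon skeletons, and B2-O7 forms. Which bond is gone? C9-B2 breaks. C4-C9 rises to a double bond, while C8-C4 and O7-C6 each drop to a single bond. What do the two joined carbons carry on the product side? C6 holds O7, the fluoromethyl group and its hydrogen; C8 holds the methyl group, a hydrogen and the vinyl group made of C4 and C9. Both are stereocentres as drawn.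

One set of geometries, optimised at B3LYP-D3(BJ)/def2-SVP, serves both levels; by reaction energy is meant the difference between the separate, relaxed molecules of the two sides; the comparison is of electronic energies in the gas phase. This step's reaction energy reads -43.3 kcal/mol at B3LYP/def2-SVP and -48.3 kcal/mol at B3LYP-D3(BJ)/def2-SVP; the shift is -5.0 kcal/mol. In this class, with 98 steps counted, the same change of level shifts the reaction energy by -5.9 kcal/mol in the median, by -7.0 kcal/mol to -4.7 kcal/mol in eight of ten; this step is among those counted and lies inside that span. With a further step of this class in hand, take 5.9 kcal/mol off its reaction energy at B3LYP/def2-SVP to estimate the one at B3LYP-D3(BJ)/def2-SVP; the margin is 1.2 kcal/mol, that span's farthest reach from its median; it is the shift's spread that the margin measures: how near either level comes to the true value is another matter. On this step: -43.3 kcal/mol less 5.9 kcal/mol gives -49.2 kcal/mol, against -48.3 kcal/mol at B3LYP-D3(BJ)/def2-SVP; the difference, 0.9 kcal/mol, is inside the margin.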